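In `[CH:3]#[N+:9][O-:2].FC(F)(F)[C:4]#[N:1]>>FC(F)(F)[c:4]1[o:2][n:9][cH:3][n:1]1`, the bonds that have to be made are C3-N1 and O2-C4, and no pair of atoms bonded on the left stands apart on the right. As drawn, from left to right, this step is a 1,3-dipolar cycloaddition of a nitrile oxide to a nitrile. The nitrile oxide `[CH:3]#[N+:9][O-:2]` carries one hydrogen on C3, and C3 is triply bonded to N9; N9 bears the formal positive charge, and O2, singly bonded to N9, bears the formal negative charge. The nitrile `[N:1]#[C:4]C(F)(F)F` has a triple bond between N1 and C4; C4 bears a trifluoromethyl group, and N1 carries no substituent. The product `FC(F)(F)[c:4]1[n:1][cH:3][n:9][o:2]1` is a neutral oxadiazole, a ring of five atoms that reads O2, N9, C3, N1, C4 in order round the ring. The new bond C3-N1 joins the carbon end of the nitrile oxide to the nitrogen of the nitrile, and the new bond O2-C4 closes the ring. C3-N9 and N1-C4, triple on the left, are drawn as double bonds in the ring, and the formal charges on N9 and O2 are gone. All energies are electronic energies in the gas phase; a reaction energy is the difference between the separate, relaxed molecules of the two sides; the two levels differ in how the energy is computed, not in the structures: the geometries are those of B3LYP-D3(BJ)/def2-SVP. This step's reaction energy reads -60.2 kcal/mol at M06-2X/def2-TZVP and -62.6 kcal/mol at ωB97M-V/def2-TZVP, a shift of -2.4 kcal/mol. Within the class, over 66 counted steps, the median shift is -3.9 kcal/mol, with eight of ten between -4.5 kcal/mol and -2.7 kcal/mol; this step, one of those counted, lies over that span. For a further step of this class, the reaction energy at ωB97M-V/def2-TZVP is estimated as the one at M06-2X/def2-TZVP less 3.9 kcal/mol, give or take 1.2 kcal/mol, as far as that span reaches from the median; the margin is on the shift between the two levels alone, not on how accurate either level is. Applied to this step, the rule turns -60.2 kcal/mol into -64.1 kcal/mol (less 3.9 kcal/mol); the calculation at ωB97M-V/def2-TZVP has -62.6 kcal/mol, 1.5 kcal/mol away, outside the margin.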